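I start at the reactant end of the path, every bond still as drawn. Here is the step: `c1ccc([C:8]#[N+:2][N-:5][C:4](c2ccoc2)=[O:9])cc1>>c1ccc(-[c:8]2[o:9][c:4](-c3ccoc3)[n:5][n:2]2)cc1`. As drawn, from left to right, this step is a ring closure of an N-acyl nitrile imine to a 1,3,4-oxadiazole.

I read the reactant atom by atom. C8 carries the phenyl ring. C8 is triply bonded to N2, and N2 is drawn with a plus sign. N2 is singly bonded to N5, and N5 is drawn with a minus sign. N5 is singly bonded to C4. C4 carries the furyl ring and a double bond to O9. So C8, N2, N5, C4 and O9 make an open chain. C8 stands at one end of it and O9 at the other.

Now the product. The phenyl ring and the furyl ring are both still there. Between them stands a new five-membered ring of two carbons, two nitrogens and one oxygen. It carries no plus sign and no minus sign. C8 bears the phenyl ring and is bonded to both O9 and N2. C4 bears the furyl ring and is bonded to both O9 and N5. N2 and N5 stay bonded to each other.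

I settle the bookkeeping next. The bond orders are of Wiberg's kind, in the IAO basis and the charges are IAO charges. Now the bonds. C8-O9 forms. It is the one new bond, and no bond breaks as drawn. C4-O9 drops to a single bond. N5-C4 rises to a double bond. C8-N2 drops to a double bond.

That is what the drawing can tell me. The rest needs energies. Unless something else is named, an energy here is an electronic energy at B3LYP-D3(BJ)/def2-SVP in the gas phase, and a barrier is counted from the minimum at the reactant end of the path.

I begin with the two ends of the new bond, C8 and O9. 2% into the stretch of the path in which the bonds change, the electronic energy at B3LYP-D3(BJ)/def2-SVP in the gas phase stands at 5.2 kcal/mol above the minimum at the reactant end of the path; C8-O9 is 2.57 Å long (bond order 0.10).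

How high is the barrier? The calculation finds a barrier of 6.4 kcal/mol in electronic energy above the minimum at the reactant end of the path at B3LYP-D3(BJ)/def2-SVP in the gas phase. Beside it stands a barrier of 5.0 kcal/mol in electronic energy above the minimum at the reactant end of the path at ωB97M-V/def2-TZVP//B3LYP-D3(BJ)/def2-SVP in the gas phase.

Where does the transition state lie? The transition state comes at 29% of the stretch of the path in which the bonds change.

How far have the bond changes come there? Judged by how far the bond changes have come, the transition state is early.

The path has a single stage.

Where does C8-O9 reach the midpoint of its change? C8-O9 reaches half of its change at 63% of the stretch of the path in which the bonds change.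

I turn to C8 and O9 once more. 97% into the stretch of the path in which the bonds change, the electronic energy at B3LYP-D3(BJ)/def2-SVP in the gas phase stands at 20.4 kcal/mol below the minimum at the reactant end of the path; C8-O9 is 1.47 Å long (bond order 0.98). At 97% of that stretch the path is not yet at its end: the energy there lies 11.4 kcal/mol above the minimum at the product end of the path. The step has a reaction energy in electronic energy between the minima at the two ends of the path at B3LYP-D3(BJ)/def2-SVP in the gas phase that comes to -31.8 kcal/mol. This step's reaction energy is better taken from ωB97M-V/def2-TZVP, which on the same geometries gives -40.2 kcal/mol.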